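Both reactions start from `CC(C)/[CH:3]=[S+:8]/[O-:7]`, in which C3 carries an isopropyl group and is double-bonded to S8, with O7 on the sulfur. The alkene partner is `C/[CH:2]=[CH:6]/c1ccco1` in one member and `C/[CH:2]=[CH:6]/C(F)(F)F` in the other. C2 carries a methyl group in both. C6 carries the group that varies: a 2-furyl ring or a trifluoromethyl group. C3-C6 forms and O7-C2 forms, so a ring of five atoms closes through C3, S8, O7, C2 and C6. C3-S8 and C6-C2 each drop to a single bond. The varied group sits directly on a reacting atom.

From the structures, the trifluoromethyl group should pull down the orbital energies of the alkene and suit the nucleophilic oxygen end. The forecaster expected the furyl ring to push those energies up and give a poorer match for that oxygen. The forecaster reasoned that the furyl ring should also stabilise charge at C6 and add overlap and dispersion with the sulfur-oxygen unit. The forecaster judged that this help would outweigh the orbital advantage of the trifluoromethyl alkene. The forecaster concluded that the 2-furyl member should have the lower barrier, and it guessed the size of the gap.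

Barriers are counted from the separated molecules; unless something else is named they are given in electronic energy, in the gas phase, at ωB97M-V/def2-TZVP//B3LYP-D3(BJ)/def2-SVP. The blind forecast that the 2-furyl member would have the lower barrier does not hold: the barrier in electronic energy above the separated molecules at ωB97M-V/def2-TZVP//B3LYP-D3(BJ)/def2-SVP in the gas phase for the 2-furyl member, 18.8 kcal/mol, is higher than that for the trifluoromethyl member, 17.6 kcal/mol. In the calculation, the barrier in electronic energy above the separated molecules at ωB97M-V/def2-TZVP//B3LYP-D3(BJ)/def2-SVP in the gas phase of the 2-furyl member lies 1.2 kcal/mol above that of the trifluoromethyl member. As for the width of the gap, the blind forecast of 2.5 kcal/mol for the gap by which the 2-furyl member would lie below the other, both barriers taken in electronic energy above the separated molecules at ωB97M-V/def2-TZVP//B3LYP-D3(BJ)/def2-SVP in the gas phase, came out 3.7 kcal/mol too large.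

What do the two transition states look like? The reacting atoms form a ring of five atoms in each, and each is endo. Endo and exo go by the alkene's methyl group here, and not by its trifluoromethyl or aryl group. The next thing to ask is how far the two new bonds have come, starting from the bond at the carbon with the varied group. Bond orders are Wiberg bond orders in the IAO basis, at B3LYP-D3(BJ)/def2-SVP. Looking at C3-C6 and O7-C2, at the transition state of the trifluoromethyl member, C3-C6 and O7-C2 are about equally far along. O7-C2 and C3-C6 are about equally far along at the transition state of the 2-furyl member. The two members are about the same in the mean share of their change in bond order that the two forming bonds have made, the share of its change in bond order that C3-C6 has made, the share of its change in bond order that O7-C2 has made and the synchronicity, all at the transition state. The transition state is early in both members.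

Each path ends at the closed ring, and the reaction energy in electronic energy between the separate, relaxed molecules of the two sides at ωB97M-V/def2-TZVP//B3LYP-D3(BJ)/def2-SVP in the gas phase for the trifluoromethyl member, -39.1 kcal/mol, is lower than that for the 2-furyl member, -35.6 kcal/mol. One more pair of barriers closes the comparison: the barrier in electronic energy above the separated molecules at B3LYP-D3(BJ)/def2-SVP in the gas phase for the trifluoromethyl member, 5.8 kcal/mol, is lower than that for the 2-furyl member, 7.8 kcal/mol.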